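Start with the bonds: in `F[C:4]F.CC[CH:5]=[C:6](C)C>>CC[C@H:5]1[C:4](F)(F)[C:6]1(C)C`, what has to be made and what broken? As drawn, from left to right, this step is an addition of a singlet carbene to an alkene (cyclopropanation). What do you have on the left? C4 is the carbon of difluorocarbene, and it holds two fluorines and nothing else. Its partner is an open-chain alkene with a double bond between C5 and C6. C5 carries one hydrogen and an ethyl group, while C6 carries two methyl groups. And on the right? You have one molecule, a cyclopropane. C4-C5 forms and C4-C6 forms, and these two new bonds close a three-membered ring of C4, C5 and C6. C5-C6 drops to a single bond, and no bond is lost outright. What becomes of C5? It is a stereocentre in the product, drawn as one configuration, and C6 now has four carbon neighbours.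

One set of geometries, optimised at B3LYP-D3(BJ)/def2-SVP, serves both levels; the comparison is of electronic energies in the gas phase; reaction energies are differences between the separate, relaxed molecules of the two sides. For this step the calculation gives a reaction energy of -56.3 kcal/mol at B3LYP-D3(BJ)/def2-SVP and of -47.1 kcal/mol at B3LYP-D3(BJ)/def2-TZVP; the shift is +9.2 kcal/mol. Within the class, over 134 counted steps, the same change of level shifts the reaction energy by +9.4 kcal/mol in the median, by +8.7 kcal/mol to +10.1 kcal/mol in eight of ten; this step, one of those counted, lies inside that span. Given a further step of the class, add 9.4 kcal/mol to its reaction energy at B3LYP-D3(BJ)/def2-SVP to estimate the one at B3LYP-D3(BJ)/def2-TZVP; 0.7 kcal/mol is the margin, as far as that span reaches from the median; it is the shift's spread that the margin measures: how near either level comes to the true value is another matter. This step by the rule: -56.3 kcal/mol plus 9.4 kcal/mol comes to -46.9 kcal/mol; at B3LYP-D3(BJ)/def2-TZVP the calculation gives -47.1 kcal/mol; the two values lie 0.2 kcal/mol apart, inside the margin.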